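Student: How does the barrier of this ring cleavage differ from one level of theory to another?

Tutor: Let us begin with the molecule as drawn, `O=C1O[NH:2][CH2:3][CH2:1][C:8]1=O`. It is a six-membered ring. C8 is a ketone carbon, and its ring neighbours are the methylene C1 on one side and the ester carbon on the other. C1 is bonded to a second methylene, C3, and C3 is bonded to N2, which bears one hydrogen and is joined to the ring oxygen of the ester group. The products are `[CH2:1]=[CH2:3]` and `O=C1O[NH:2][C:8]1=O`. To reach them, C1-C8 breaks and C3-N2 breaks, which sets the two methylene carbons free, and C3-C1 rises to a double bond. The atoms left without partners, N2 and C8, join: N2-C8 forms, and the remaining fragment is a four-membered ring. At the saddle point the reacting atoms N2, C3, C1 and C8 form a ring of four atoms.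

The saddle point and the minima on both sides of it were optimised at B3LYP-D3(BJ)/def2-SVP in the gas phase; every other level is a single point on those geometries. Before any energy, the convention: what follows is electronic energy at B3LYP-D3(BJ)/def2-SVP in the gas phase wherever nothing else is named, with each barrier counted from the minimum at the reactant end of the path.

Two questions are open. What does the dispersion term do to this barrier? And what does the change to the other level do?

On the dispersion question, at B3LYP-D3(BJ)/def2-SVP, in electronic energy, the D3(BJ) dispersion term moves the barrier, counted from the minimum at the reactant end of the path, by 0.5 kcal/mol, which counts as about the same. As for the other level, set against B3LYP-D3(BJ)/def2-SVP, ωB97M-V/def2-TZVP//B3LYP-D3(BJ)/def2-SVP raises the barrier, counted from the minimum at the reactant end of the path, by 3.0 kcal/mol, both in electronic energy in the gas phase.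

How high are the barriers themselves? For this saddle point, on the geometries optimised at B3LYP-D3(BJ)/def2-SVP, the saddle point's and those of the minima on both sides, the barrier in electronic energy above the minimum at the reactant end of the path in the gas phase comes to 66.2 kcal/mol at B3LYP-D3(BJ)/def2-SVP, 66.7 kcal/mol at B3LYP/def2-SVP and 69.2 kcal/mol at ωB97M-V/def2-TZVP.

What remains is the energy of the cleavage from end to end. At the geometry's own level the calculation finds a reaction energy in electronic energy between the minima at the two ends of the path at B3LYP-D3(BJ)/def2-SVP in the gas phase that comes to 30.9 kcal/mol. Leaving the dispersion term out yields a reaction energy in electronic energy between the minima at the two ends of the path at B3LYP/def2-SVP//B3LYP-D3(BJ)/def2-SVP in the gas phase that comes to 29.6 kcal/mol. The third single point has a reaction energy in electronic energy between the minima at the two ends of the path at ωB97M-V/def2-TZVP//B3LYP-D3(BJ)/def2-SVP in the gas phase that comes to 28.7 kcal/mol.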